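The ring in which the bonds change belongs to the saddle point of the step `C[C:4](=[CH2:7])[CH2:3][B-:1](C)(C)[N+:9](C)=[CH2:5]>>C[C:4]([CH2:7][CH2:5][N:9](C)[B:1](C)C)=[CH2:3]`: there the reacting atoms B1, C3, C4, C7, C5 and N9 form a ring of six, and its shape is a chair. The step drawn here, read from left to right, is a transfer of the allyl group from boron to the imine carbon within the adduct of an allylborane with an imine, over a ring of six, giving an aminoborane.

Start with the left side of the arrow. B1 carries two methyl groups, the methylene C3 and N9, and bears the formal negative charge. N9 bears the formal positive charge, carries a methyl group and is double-bonded to the methylene C5. C4 carries a methyl group and C3, and is double-bonded to the methylene C7. Now read across to the right side. C7-C5 forms and C3-B1 breaks. C7-C4 drops to a single bond, C4-C3 rises to a double bond, and N9-C5 drops to a single bond. B1 and N9 stay bonded, and both formal charges are gone.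

The saddle point and the minima on both sides were optimised at B3LYP-D3(BJ)/def2-SVP, and two further levels enter as single points on those structures. How high is the barrier at each of the three levels, and what separates them? How much energy does the whole step release at each?

Unless something else is named, barriers are counted from the reactant at its lowest located minimum and given in electronic energy, in the gas phase, at B3LYP-D3(BJ)/def2-SVP. Two shifts come before any barrier. One belongs to the dispersion term: at B3LYP-D3(BJ)/def2-SVP, in electronic energy, the D3(BJ) dispersion term lowers the barrier, counted from the reactant at its lowest located minimum, by 1.2 kcal/mol. The other is a change from one functional to another, with the basis set kept: set against B3LYP-D3(BJ)/def2-SVP, ωB97X-D/def2-SVP//B3LYP-D3(BJ)/def2-SVP raises the barrier, counted from the reactant at its lowest located minimum, by 1.5 kcal/mol; both barriers are in electronic energy in the gas phase.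

Now the barriers themselves: keeping the structures of the saddle point and of the minima on both sides as B3LYP-D3(BJ)/def2-SVP gave them, the barrier in electronic energy above the reactant at its lowest located minimum in the gas phase is 2.8 kcal/mol at B3LYP-D3(BJ)/def2-SVP, 4.0 kcal/mol at B3LYP/def2-SVP and 4.3 kcal/mol at ωB97X-D/def2-SVP.

The two ends of the step remain, `C=C(C)C[B-](C)(C)[N+](=C)C` and `C=C(C)CCN(C)B(C)C`. At the level of the geometry, the calculation arrives at a reaction energy of -27.4 kcal/mol at B3LYP-D3(BJ)/def2-SVP in the gas phase, in electronic energy, between the reactant and the product, each at its lowest located minimum. Next in the same order stands a reaction energy of -29.5 kcal/mol at B3LYP/def2-SVP//B3LYP-D3(BJ)/def2-SVP in the gas phase, in electronic energy, between the reactant and the product, each at its lowest located minimum. The third entry is a reaction energy of -30.3 kcal/mol at ωB97X-D/def2-SVP//B3LYP-D3(BJ)/def2-SVP in the gas phase, in electronic energy, between the reactant and the product, each at its lowest located minimum.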